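What does it cost the substrate and the methyl acrylate to gain one new carbon-carbon bond?

The step as drawn: `[C@@H]12[C:7](C[C@@H]1[C@@]1(CC[C@H](CC1=C(C)[C@H]2O)C(=C)C(=O)O)C)[C@H]1CC2[C@H]([C@H](CC1)C)CC(=O)C=2C.C(=O)(OC)[CH:8]=[CH2:9]>>CC1=C2[C@@](C)(CC[C@@H](C(=C)C(O)=O)C2)[C@@H]2[C@@H]([C@@:7]([C@@H]3CC[C@@H]([C@@H]4CC(=O)C(=C4C3)C)C)(C2)[CH2:9][CH:8]C(=O)OC)[C@@H]1O`

What happens here is an addition of a carbon radical to an alkene that bears an acceptor group.

Which bonds have to change? C7-C9 forms, and C9-C8 becomes single. Nothing in the drawing breaks.

Which groups stand on the reacting atoms? The substrate holds a four-membered ring. C7 is a member of that ring, with two ring carbons as neighbours and a third carbon that belongs to a further ring; it bears no hydrogen. In the product C7 is bonded to four carbons. C9 is the methylene end of the methyl acrylate, and C8 bears the ester group. In the product C8 is the carbon drawn as the radical centre.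

How far apart are C7 and C9 in the transition state, and how long is C9-C8 there?

The saddle point has C7-C9 at 2.29 Å at the saddle and C9-C8 measuring 1.36 Å at the saddle point. The alkene of the methyl acrylate shows C9-C8 at 1.33 Å at the reactant end of the path. The other side has C9-C8 at 1.48 Å at the path's product end and C7-C9 measuring 1.55 Å at the path's end.

How high is the climb to that transition state? For the energies, numbers mean gas-phase free energy (low modes after Grimme, 1 atm and 298 K), counted from the complex of the two partners. Both energies and geometries come from OrbMol v2, a neural network potential. The addition of C7 to C9 meets a barrier that comes to 8.3 kcal/mol. The barrier is counted from a single conformer and arrangement of the partners, and a lower one is not ruled out.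

And where does the step stand once C7-C9 is in place? Overall, the calculation returns a reaction energy of -17.8 kcal/mol between the path's two minima. The potential mimics ωB97M-V with def2-TZVPD.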